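`Cl/[CH:1]=[CH:9]/[CH:8]=[CH2:5].Fc1c(F)c(F)c(C[CH:6]=[O:4])c(F)c1F`

Note to self: read the drawing before any number. Chlorine sits on C1, one end of the diene, with C9 and C8 in the middle and a bare methylene end at C5. On the other partner, C6 is the aldehyde carbon, doubly bonded to O4, and it carries one hydrogen and a methylene linker to a pentafluorophenyl ring.

The reaction as drawn is `Cl/[CH:1]=[CH:9]/[CH:8]=[CH2:5].Fc1c(F)c(F)c(C[CH:6]=[O:4])c(F)c1F>>Fc1c(F)c(F)c(C[C@@H:6]2[C@H:1](Cl)[CH:9]=[CH:8][CH2:5][O:4]2)c(F)c1F`.

The step drawn here, read from left to right, is a hetero-Diels-Alder reaction of a diene with a heterodienophile.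

C1-C6 and C5-O4 are the two new bonds. C6-O4, C1-C9 and C8-C5 each drop to a single bond, and C9-C8 rises to a double bond. The product ring has six members: O4, C5, C8, C9, C1 and C6.

Before any energy, the forecaster's line of thought. The forecaster expected the chlorine on C1 to raise the reactivity of the diene a little. The pentafluorophenyl ring should pull electron density inductively and make the carbonyl more electrophilic. Even so, the forecaster reasoned that a strong carbon-oxygen pi bond with a poor energy match to a simple diene would make the step demanding. It expected no help from any activator on the carbonyl. For the reaction energy, the forecaster reasoned that two pi bonds would be traded for two sigma bonds. It expected the carbonyl pi bond to be a less favourable trade than an alkene pi bond, so the step should release less energy than an all-carbon counterpart while still running downhill.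

Now the conventions: the level is ωB97M-V/def2-TZVP//B3LYP-D3(BJ)/def2-SVP in the gas phase, the energies are given in electronic energy and a barrier is counted from the separated molecules, unless something else is named.

The saddle point is endo, with the reacting atoms in a ring of six. The calculation gives a barrier of 24.1 kcal/mol above the separated molecules, in electronic energy at ωB97M-V/def2-TZVP//B3LYP-D3(BJ)/def2-SVP in the gas phase.

The blind forecast of 27.0 kcal/mol for the barrier in electronic energy above the separated molecules at ωB97M-V/def2-TZVP//B3LYP-D3(BJ)/def2-SVP in the gas phase turned out 2.9 kcal/mol too high.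

All of that rests on one level, so lay the others beside it. Keeping the structures of the saddle point and of the minima on both sides as B3LYP-D3(BJ)/def2-SVP gave them, the barrier in electronic energy above the separated molecules in the gas phase is 17.2 kcal/mol at B3LYP-D3(BJ)/def2-SVP, 15.8 kcal/mol at PBE0-D3(BJ)/def2-SVP, 20.2 kcal/mol at PBE0-D3(BJ)/def2-TZVP, 26.6 kcal/mol at ωB97X-D/def2-TZVP and 24.1 kcal/mol at ωB97M-V/def2-TZVP.

Now each shift, one at a time. First, set against B3LYP-D3(BJ)/def2-SVP, PBE0-D3(BJ)/def2-SVP//B3LYP-D3(BJ)/def2-SVP lowers the barrier, counted from the separated molecules, by 1.4 kcal/mol; both barriers are in electronic energy in the gas phase. Next, set against B3LYP-D3(BJ)/def2-SVP, PBE0-D3(BJ)/def2-TZVP//B3LYP-D3(BJ)/def2-SVP raises the barrier, counted from the separated molecules, by 3.0 kcal/mol; both barriers are in electronic energy in the gas phase. Last, set against B3LYP-D3(BJ)/def2-SVP, ωB97X-D/def2-TZVP//B3LYP-D3(BJ)/def2-SVP raises the barrier, counted from the separated molecules, by 9.4 kcal/mol; both barriers are in electronic energy in the gas phase.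

Where does the step lead? The path ends with a reaction energy that comes to -18.2 kcal/mol between the minima at the two ends of the path, in electronic energy at B3LYP-D3(BJ)/def2-SVP in the gas phase. The calculation also has a reaction energy that comes to -21.7 kcal/mol between the minima at the two ends of the path, in electronic energy at ωB97M-V/def2-TZVP//B3LYP-D3(BJ)/def2-SVP in the gas phase. It also has a reaction energy that comes to -27.3 kcal/mol between the separate, relaxed molecules of the two sides, in electronic energy at ωB97M-V/def2-TZVP//B3LYP-D3(BJ)/def2-SVP in the gas phase.

The blind forecast of -18.0 kcal/mol for the reaction energy in electronic energy between the separate, relaxed molecules of the two sides at ωB97M-V/def2-TZVP//B3LYP-D3(BJ)/def2-SVP in the gas phase turned out 9.3 kcal/mol too high.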